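`C/[CH:7]=[CH:2]\[CH2:1][O:9]/[CH:6]=[CH:8]/c1cccc(Cl)c1`

Six atoms make up the ring in which the bonds change, C1, C2, C7, C8, C6 and O9, and the step that joins them is `C/[CH:7]=[CH:2]\[CH2:1][O:9]/[CH:6]=[CH:8]/c1cccc(Cl)c1>>C[C@@H:7]([CH:2]=[CH2:1])[C@@H:8](c1cccc(Cl)c1)[CH:6]=[O:9]`. In the reactant these atoms form an open chain: C7 is doubly bonded to C2, C2 is joined to C1, C1 to O9 and O9 to C6, and C6 is doubly bonded to C8. A methyl group stands on C7 and a chlorophenyl ring on C8. The two ends of the chain meet as C8-C7 forms, and O9-C1 breaks. C6-O9 rises to a double bond and C1-C2 rises to a double bond, while C8-C6 drops to a single bond and C2-C7 drops to a single bond. C6 ends up as the carbon of an aldehyde group. The step drawn here, read from left to right, is a Claisen-type [3,3]-sigmatropic rearrangement of an allyl vinyl or allyl aryl ether, sulfide or amine. At the saddle point the six atoms lie roughly as in the boat form of cyclohexane, not as in its chair form.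

One saddle point joins these two structures. How high is it, from which starting point is that height counted, and how far does the number move with the level of theory and the surrounding medium?

A height needs a convention, and here what follows is electronic energy at ωB97M-V/def2-TZVP on geometries from B3LYP-D3(BJ)/def2-SVP in the gas phase, with each barrier counted from the reactant at its lowest located minimum, wherever nothing else is named. For this saddle point the calculation gives a 36.2 kcal/mol barrier in electronic energy above the reactant at its lowest located minimum at ωB97M-V/def2-TZVP//B3LYP-D3(BJ)/def2-SVP in the gas phase. The minimum at the reactant end of the path is a starting point of its own, and from it the count comes to a 36.2 kcal/mol barrier in electronic energy above the minimum at the reactant end of the path at ωB97M-V/def2-TZVP//B3LYP-D3(BJ)/def2-SVP in the gas phase.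

The same structures can then be taken through other levels of theory. On the geometries optimised at B3LYP-D3(BJ)/def2-SVP, the saddle point's and those of the minima on both sides, the barrier in electronic energy above the reactant at its lowest located minimum in the gas phase comes to 29.5 kcal/mol at B3LYP-D3(BJ)/def2-SVP, 32.0 kcal/mol at B3LYP/6-31G(d), 33.5 kcal/mol at PBE0-D3(BJ)/def2-SVP, 34.5 kcal/mol at ωB97X-D/6-311+G(d,p) and 36.2 kcal/mol at ωB97M-V/def2-TZVP. Set against the level of the geometries, going from B3LYP-D3(BJ)/def2-SVP to B3LYP/6-31G(d)//B3LYP-D3(BJ)/def2-SVP, in electronic energy in the gas phase, raises the barrier, counted from the reactant at its lowest located minimum, by 2.5 kcal/mol. The next comparison is of the same form: going from B3LYP-D3(BJ)/def2-SVP to PBE0-D3(BJ)/def2-SVP//B3LYP-D3(BJ)/def2-SVP, in electronic energy in the gas phase, raises the barrier, counted from the reactant at its lowest located minimum, by 4.0 kcal/mol. The third reads alike, and going from B3LYP-D3(BJ)/def2-SVP to ωB97X-D/6-311+G(d,p)//B3LYP-D3(BJ)/def2-SVP, in electronic energy in the gas phase, raises the barrier, counted from the reactant at its lowest located minimum, by 5.0 kcal/mol.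

Continuum surroundings come last. With the first of them, the barrier, counted from the reactant at its lowest located minimum, falls by 1.3 kcal/mol on the way from the gas phase into a conductor-like polarizable continuum model of acetonitrile, at B3LYP-D3(BJ)/def2-SVP, in electronic energy. With the second, the barrier, counted from the reactant at its lowest located minimum, moves by 0.4 kcal/mol on the way from the gas phase into the SMD (solvation model based on density) continuum model of acetonitrile, at B3LYP-D3(BJ)/def2-SVP, in electronic energy: the two values count as about the same. With the third, the barrier, counted from the reactant at its lowest located minimum, moves by 0.7 kcal/mol on the way from the gas phase into a conductor-like polarizable continuum model of toluene, at B3LYP-D3(BJ)/def2-SVP, in electronic energy: the two values count as about the same. With the fourth, the barrier, counted from the reactant at its lowest located minimum, moves by 0.0 kcal/mol on the way from the gas phase into the SMD (solvation model based on density) continuum model of toluene, at B3LYP-D3(BJ)/def2-SVP, in electronic energy: the two values count as about the same.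

The path leads on to the product. The step has a reaction energy of -9.2 kcal/mol in electronic energy between the minima at the two ends of the path at B3LYP-D3(BJ)/def2-SVP in the gas phase. It also has a reaction energy of -13.2 kcal/mol in electronic energy between the minima at the two ends of the path at ωB97M-V/def2-TZVP//B3LYP-D3(BJ)/def2-SVP in the gas phase.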